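On the left of `O=C(C[N+:4]([B-:5](F)(F)[CH2:7][CH:8]=[CH2:2])=[CH2:9])C(F)(F)F>>O=C(C[N:4]([B:5](F)F)[CH2:9][CH2:2][CH:8]=[CH2:7])C(F)(F)F`, boron B5 carries two fluorine atoms and an allyl group and is bonded to nitrogen N4. As drawn, from left to right, this step is a transfer of the allyl group from boron to the imine carbon within the adduct of an allylborane with an imine, over a ring of six, giving an aminoborane. The allyl group is attached to B5 through its methylene carbon C7; the methine carbon C8 stands next to C7 and is double-bonded to the terminal methylene carbon C2. In the reactant, N4 bears a formal positive charge and B5 a formal negative charge. N4 is double-bonded to C9, the imine carbon, which carries two hydrogen atoms. The remaining substituent on N4 is a methylene group leading to a ketone, whose carbonyl carbon bears the trifluoromethyl group. At the saddle point, the reacting atoms B5, N4, C9, C2, C8 and C7 form a chair ring. Read from left to right, the new bond C2-C9 forms and C7-B5 breaks. C2-C8 drops to a single bond, C8-C7 rises to a double bond, and N4-C9 drops to a single bond. The product `[CH2:7]=[CH:8][CH2:2][CH2:9][N:4](CC(=O)C(F)(F)F)[B:5](F)F` carries no formal charges: its boron B5 has three neighbours, the two fluorine atoms and N4, C9 now bears C2, and the carbon chain on N4 ends in a double bond between C8 and C7.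

Geometries from B3LYP-D3(BJ)/def2-SVP; on them electronic energies in the gas phase, barriers from the reactant at its lowest located minimum. At M06-2X/def2-TZVP this step's barrier is 5.2 kcal/mol, at ωB97M-V/def2-TZVP 6.1 kcal/mol: a move by +0.9 kcal/mol. That move has a median of +0.9 kcal/mol in its class (192 steps computed alike) and runs from +0.5 kcal/mol to +1.2 kcal/mol in eight of ten: this step lies inside that span. For a next step computed alike expect the barrier at ωB97M-V/def2-TZVP within 0.4 kcal/mol of its barrier at M06-2X/def2-TZVP plus the class's median: no fewer than eight of ten counted steps lay within the allowance. The bare distance between this step's two barriers is 0.9 kcal/mol; counting the median in, the sum is 6.1 kcal/mol, the distance 0.0 kcal/mol: within the allowance. This step belongs to the 192 steps counted.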